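Look at the reaction as drawn: `FC(F)(F)[C:2]([CH:8]=[CH2:9])=[CH2:7].C/[N:4]=[CH:1]/C1OCCO1>>C[N:4]1[CH2:7][C:2](C(F)(F)F)=[CH:8][CH2:9][C@H:1]1C1OCCO1`. The diene `[CH2:9]=[CH:8][C:2](=[CH2:7])C(F)(F)F` carries a trifluoromethyl group on C2, and the imine `C/[N:4]=[CH:1]/C1OCCO1` has a methyl group on N4 and a cyclic acetal on C1. In the other member, a chlorine atom stands on C2, as in `C=CC(=C)Cl`, and the imine stays the same.

Where does the change sit? C2 forms neither new bond, yet it is joined directly to C7. Two bonds form, C7-N4 and C9-C1, and they close a ring of six atoms. C2-C7 and C8-C9 drop to single bonds, C8-C2 rises to a double bond, and C1-N4 drops to a single bond.

What should the group do to the barrier? The forecaster reasoned that the diene's occupied orbital would feed the imine's empty one. It expected the trifluoromethyl group to pull electron density out of the diene and to leave C7 and C9 less nucleophilic. It thought chlorine would hand some of that density back through its lone pairs. The forecaster judged that the trifluoromethyl group would also brush against the methyl group and the acetal in the closing ring. The forecaster concluded that the chloro member would have the lower barrier and that the gap would be clear.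

What follows is electronic energy at ωB97M-V/def2-TZVP on geometries from B3LYP-D3(BJ)/def2-SVP in the gas phase, with each barrier counted from the separated molecules, wherever nothing else is named. The members are compared by their endo transition states, and the exo ones are left out. The blind forecast that the chloro member would have the lower barrier does not hold: the barrier in electronic energy above the separated molecules at ωB97M-V/def2-TZVP//B3LYP-D3(BJ)/def2-SVP in the gas phase for the trifluoromethyl member, 21.7 kcal/mol, is lower than that for the chloro member, 25.5 kcal/mol. On the size of the gap, the blind forecast of 2.0 kcal/mol for the gap by which the chloro member would lie below the other, both barriers taken in electronic energy above the separated molecules at ωB97M-V/def2-TZVP//B3LYP-D3(BJ)/def2-SVP in the gas phase, came out 5.8 kcal/mol too large. Set side by side in the calculation, the barrier in electronic energy above the separated molecules at ωB97M-V/def2-TZVP//B3LYP-D3(BJ)/def2-SVP in the gas phase of the trifluoromethyl member lies 3.8 kcal/mol below that of the chloro member.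

Now you look inside the two transition states. By bond order is meant the Wiberg bond order in the IAO basis, by charge the IAO charge, at B3LYP-D3(BJ)/def2-SVP. Which bond do you ask about next? C2 is joined to C7, so take C7-N4: C7-N4 at the transition state of the trifluoromethyl member, 2.09 Å, is shorter than that bond at the transition state of the chloro member, 2.13 Å. Then go to the far end of the diene, where C9-C1 at the transition state of the trifluoromethyl member, 2.22 Å, is longer than that bond at the transition state of the chloro member, 2.15 Å. And what of C7 itself, the atom beside the group? The charge on C7 at the transition state of the chloro member, -0.21 e, is more negative than that at the transition state of the trifluoromethyl member, -0.18 e. For the remaining reacting atoms, the two members are about the same in the charge on C9, the charge on C1 and the charge on N4, all at the transition state.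

How evenly do the two new bonds come along in each member? At the transition state of the trifluoromethyl member, C7-N4 and C9-C1 are about equally far along, and at the transition state of the chloro member, C9-C1 and C7-N4 are about equally far along. As for the position on the path, the transition state is early in both members.

Where does the step end? You arrive at the ring `CN1CC(C(F)(F)F)=CC[C@H]1C1OCCO1` in one member and `CN1CC(Cl)=CC[C@H]1C1OCCO1` in the other. Here the reaction energy in electronic energy between the separate, relaxed molecules of the two sides at ωB97M-V/def2-TZVP//B3LYP-D3(BJ)/def2-SVP in the gas phase for the chloro member, -36.9 kcal/mol, is higher than that for the trifluoromethyl member, -39.1 kcal/mol. For comparison, the barrier in electronic energy above the separated molecules at B3LYP-D3(BJ)/def2-SVP in the gas phase for the trifluoromethyl member, 13.4 kcal/mol, is lower than that for the chloro member, 17.5 kcal/mol.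

And the C9-C1 distance at the transition state, does it go with the barrier in this pair?

In this pair the lower barrier in electronic energy above the separated molecules at ωB97M-V/def2-TZVP//B3LYP-D3(BJ)/def2-SVP in the gas phase goes with the longer C9-C1 distance at the transition state.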